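Let us begin at the reactant end of the path, with the two partners on the board: the ring compound `O=[N+]([O-])c1ccc[nH:4][c:3]1=[O:1]` and one water molecule `[OH2:7]`. With its labels, the whole step is `O=[N+]([O-])c1ccc[nH:4][c:3]1=[O:1].[OH2:7]>>O=[N+]([O-])c1ccc[n:4][c:3]1[OH:1].[OH2:7]`.

The step drawn here, read from left to right, is a tautomerisation by a 1,3-proton shift over one relay molecule.

We take the ring atom by atom. It has six members, five carbons and N4. N4 carries H4 and is bonded to C3, and C3 carries O1 through a double bond. On the other side of C3 stands the ring carbon with the nitro group. The water molecule has O7 with H7 and a second hydrogen that bears no label.

Now the right side of the arrow. There the former H7 sits on O1, N4 has no hydrogen, and O7 holds the former H4 along with the unnamed hydrogen. So two bonds form, H4-O7 and O1-H7, and two bonds break, H4-N4 and O7-H7. C3-O1 drops to a single bond. The water molecule receives H4 and hands over H7; the ring loses H4 at N4 and receives H7 at O1.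

Two things stand open for us, and we will take each where the path reaches it: where the transition state lies, and how the four bonds move relative to one another. Before we walk the path, we fix our terms. Energies are given in electronic energy at B3LYP-D3(BJ)/ma-def2-SVP (with p functions on hydrogen) in a conductor-like polarizable continuum model of water, unless something else is named, and a barrier is counted from the complex of the two partners; the geometries were optimised in that medium too. By bond order is meant the Wiberg bond order in the IAO basis, by charge the IAO charge.

We put our finger on H4 and H7, the two atoms in transit. At 50% of the stretch of the path in which the bonds change the electronic energy at B3LYP-D3(BJ)/ma-def2-SVP (with p functions on hydrogen) in a conductor-like polarizable continuum model of water is 14.9 kcal/mol above the complex of the two partners, with H4-O7 at 1.18 Å (bond order 0.45), O1-H7 at 1.43 Å (0.26), H4-N4 at 1.37 Å (0.42), O7-H7 at 1.06 Å (0.60).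

Where does the transition state lie? The transition state comes at 55% of the stretch of the path in which the bonds change. Judged by how far the bond changes have come at the transition state, 52% on average (under 40% early, over 60% late), the transition state is central; the per cent of the stretch says where it lies on the way, which is another measure.

How high does it stand? The climb comes out as a barrier of 15.4 kcal/mol in electronic energy above the complex of the two partners at B3LYP-D3(BJ)/ma-def2-SVP (with p functions on hydrogen) in a conductor-like polarizable continuum model of water. Beside it stands a barrier of 16.6 kcal/mol in electronic energy above the complex of the two partners at ωB97M-V/def2-TZVP//B3LYP-D3(BJ)/ma-def2-SVP (with p functions on hydrogen) in a conductor-like polarizable continuum model of water.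

Do the bonds change together or one after the other? Along the path H4-O7 and H4-N4 change together, and along the path O1-H7 and O7-H7 change together. At H4, H4-O7 is half changed at 49% of the stretch of the path in which the bonds change, and H4-N4 is half changed at 49% of that stretch. At H7, O1-H7 is half changed at 59% of that stretch, and O7-H7 is half changed at 59% of that stretch. The path runs in one stage.

Next we go back to H4 and H7. At 75% of the stretch of the path in which the bonds change the electronic energy at B3LYP-D3(BJ)/ma-def2-SVP (with p functions on hydrogen) in a conductor-like polarizable continuum model of water is 9.9 kcal/mol above the complex of the two partners, with H4-O7 at 1.01 Å (bond order 0.68), O1-H7 at 1.03 Å (0.63), H4-N4 at 1.63 Å (0.19), O7-H7 at 1.46 Å (0.23).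

At 75% of that stretch the path is not yet at its end: the energy there lies 3.3 kcal/mol above the minimum at the product end of the path. The step has a reaction energy of 6.6 kcal/mol in electronic energy between the minima at the two ends of the path at B3LYP-D3(BJ)/ma-def2-SVP (with p functions on hydrogen) in a conductor-like polarizable continuum model of water.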